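The problem concerns the fragmentation `[H]\N=C(C)/[CH:4]=[CH:8]/[O+:1]=[C-:9]/C>>C[CH:9]=[O:1].[H]/N=C(/C)[C:4]#[CH:8]`. How high is the barrier above the reactant, and how long are C9-H4, C4-H4 and C8-O1 at the transition state? The answer is wanted in the following convention. Bond orders (Wiberg, IAO basis) and IAO charges are ours, at B3LYP-D3(BJ)/def2-SVP on the geometries of the RGD1 data set. The saddle point and the energies are that set's own: electronic energies at B3LYP-D3/TZVP in the gas phase, each side as the set optimised it, each molecule on its own. The set assigned the saddle point to this reaction with a trained classifier, and it reports no path followed from it at a DFT level.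

The drawn structures fix the bookkeeping. In the reactant `[H]\N=C(C)/[CH:4]=[CH:8]/[O+:1]=[C-:9]/C`, O1 links C8 and C9, and H4 sits on C4, the neighbour of C8. In the products, the former H4 is bonded to C9 in `C[CH:9]=[O:1]`, and C4 and C8 share a triple bond in `[H]/N=C(/C)[C:4]#[CH:8]`. C9-H4 forms, while C4-H4 breaks and C8-O1 breaks. The reacting atoms C9, O1, C8, C4 and H4 make up a ring of five atoms at the transition state.

What height would one expect from the structures alone? The forecaster reasoned that a carbonyl group and a triple bond made from a high-energy carbene should release much energy. The forecaster argued that several features should nonetheless keep the barrier up. It reasoned that the oxygen lone pair stabilises the carbene, that a vinylic hydrogen is strongly bound, and that the small ring would force a bent transfer. The forecaster thought that the imine group on C4 should help by conjugating with the developing alkyne. For the geometry, the forecaster expected C8-O1 to be clearly stretched. It reasoned that H4 should stay closer to C4 than in a symmetric transfer, so that C9-H4 would be correspondingly long.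

For the climb the calculation gives a barrier of 28.5 kcal/mol above the reactant. On that height, the blind forecast of 25.0 kcal/mol for the barrier lies 3.5 kcal/mol under the calculated value. The balance of the two sides is a reaction energy that comes to -18.4 kcal/mol. The back reaction faces a reverse barrier of 46.8 kcal/mol above the separate products.

The optimised saddle point has lengths of 1.58 Å for C9-H4 and 1.28 Å for C4-H4 and 1.85 Å for C8-O1 at the transition state. The forecast of 1.50 Å for C9-H4 is 0.08 Å shorter than the calculated value and counts as a hit. As to the carbon-oxygen distance, the forecast of 1.85 Å for C8-O1 is exactly the calculated value and counts as a hit. The hydrogen transfer can also be read in bond orders: C9-H4 has made 38% of its change in bond order, and C4-H4 has made 39% of its change in bond order. For the third bond, C8-O1 has made 48% of its change in bond order.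

The answer: a barrier of 28.5 kcal/mol above the reactant at B3LYP-D3/TZVP; C9-H4 at 1.58 Å and C4-H4 at 1.28 Å and C8-O1 at 1.85 Å at the transition state.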